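At the reactant end of the path stand two molecules. The first partner, `[BH3-][NH2+]c1ccccc1F`, is a benzene ring with a fluorine on one carbon and, on the neighbouring carbon, a nitrogen that bears a boron. The second partner, `O=C1CCC1`, is a four-membered carbon ring with a carbonyl group. The step as drawn runs `Fc1ccccc1[NH2+:9][BH3-:4].C1C[C:7](=[O:6])C1>>Fc1ccccc1[NH:9][BH2:4].C1C[CH:7]([OH:6])C1`. As drawn, from left to right, this step is a transfer of two hydrogens from an amine borane to a carbonyl group.

N9 carries a positive formal charge, H9 and one further hydrogen; B4 carries a negative formal charge, H4 and two further hydrogens. The carbonyl carbon is C7 and its oxygen is O6. On the other side of the arrow stand `[BH2:4][NH:9]c1ccccc1F` and `[OH:6][CH:7]1CCC1`. Two bonds must form and two must break. H9-N9 breaks and H9-O6 forms, which carries H9 from nitrogen to oxygen. B4-H4 breaks and H4-C7 forms, which carries H4 from boron to carbon. C7-O6 drops to a single bond.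

Energies and bond orders now enter. Unless something else is named, an energy here is an electronic energy at B3LYP-D3(BJ)/def2-SVP in the gas phase and a barrier is counted from the complex of the two partners. The bond orders are of Wiberg's kind, in the IAO basis and the charges are IAO charges. For H9 and H4, the point at 25% of the stretch of the path in which the bonds change has an electronic energy at B3LYP-D3(BJ)/def2-SVP in the gas phase of 13.0 kcal/mol above the complex of the two partners, with 1.45 Å for H9-O6 (bond order 0.22), 1.49 Å for H4-C7 (0.30), 1.09 Å for H9-N9 (0.66), 1.29 Å for B4-H4 (0.64).

Where does the transition state lie? The transition state comes at 28% of the stretch of the path in which the bonds change.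

How high is it? The calculation finds a barrier that comes to 13.5 kcal/mol in electronic energy above the complex of the two partners at B3LYP-D3(BJ)/def2-SVP in the gas phase. Beside that stands a barrier that comes to 17.5 kcal/mol in electronic energy above the complex of the two partners at ωB97M-V/def2-TZVP//B3LYP-D3(BJ)/def2-SVP in the gas phase.

How far along is the transition state by bond order? The four forming and breaking bonds have made 37% of their change in bond order at the transition state, on average: by that measure (under 40% early, over 60% late) it is early; where it lies on the way, in per cent of the stretch, is another measure.

Of the two breaking bonds, which has come further at the transition state, B4-H4 or H9-N9? At the transition state, B4-H4 is further along than H9-N9.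

And the two bonds of H4, B4-H4 and H4-C7? B4-H4 and H4-C7 are about equally far along at the transition state.

Where along the path do B4-H4 and H4-C7 reach the midpoint of their change? B4-H4 reaches half of its change at 30% of the stretch of the path in which the bonds change, and H4-C7 reaches half of its change at 30% of that stretch.

Do H9-O6 and H9-N9 change together or one after the other? Along the path H9-O6 and H9-N9 change together. H9-O6 reaches half of its change at 33% of the stretch of the path in which the bonds change, and H9-N9 reaches half of its change at 33% of that stretch. The path runs in one stage.

Look next at H9-N9 and B4-H4: the point at 75% of the stretch of the path in which the bonds change has an electronic energy at B3LYP-D3(BJ)/def2-SVP in the gas phase of 5.1 kcal/mol below the complex of the two partners, with 0.98 Å for H9-O6 (bond order 0.80), 1.11 Å for H4-C7 (0.85), 1.94 Å for H9-N9 (0.07), 1.83 Å for B4-H4 (0.09). The path goes on beyond the point at 75% of that stretch: the energy there is still 8.0 kcal/mol above the minimum at the product end of the path. The step has a reaction energy of -13.1 kcal/mol in electronic energy between the minima at the two ends of the path at B3LYP-D3(BJ)/def2-SVP in the gas phase.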